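Which bonds have to be made, and which broken, to get from the left side to the right side of `COC(=O)[N-:3][N+:4](C)=[CH2:2].Cl[C:5]#[CH:8]>>COC(=O)[N:3]1[N:4](C)[CH2:2][CH:8]=[C:5]1Cl`?

The step drawn here, read from left to right, is a 1,3-dipolar cycloaddition of an azomethine imine to an alkyne.

Two bonds form, C2-C8 and N3-C5, and each joins an atom of one molecule to an atom of the other. No bond breaks outright. C2-N4 drops to a single bond, and C8-C5 drops from a triple bond to a double bond.

What is the molecule that holds the two nitrogens? It is neutral overall and carries two formal charges: N3 is negative and N4 is positive, and a single bond joins these two nitrogens. N3 has two neighbours, N4 and the carbonyl carbon of a methoxycarbonyl group, and it bears no hydrogen. N4 has three neighbours: N3, the carbon of a methyl group, and C2. C2 is a methylene end with two hydrogens, double-bonded to N4.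

What is the other molecule? It is an alkyne of two carbons. C5 bears a chlorine atom, C8 bears one hydrogen, and a triple bond joins them.

Which end meets which? As drawn, the hydrogen-bearing carbon C8 bonds to the methylene end C2, and the chlorine-bearing carbon C5 bonds to N3. The methyl group on N4 and the methoxycarbonyl group on N3 stay attached where they are.

What is new in the product? It holds a five-membered ring of N3, N4, C2, C8 and C5, and it carries no formal charges. C5 now bears both the chlorine atom and N3.

B3LYP-D3(BJ)/def2-SVP for energies, geometries and harmonic frequencies alike, ideal gases at 298.15 K and 1 atm each; in this class two molecules meet at the saddle point, and barriers count from the separated molecules.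

The Gibbs free energy of activation is the electronic barrier plus the changes in zero-point energy and thermal enthalpy, plus the entropy term, which is minus the temperature times the change in entropy.

This reaction's barrier: 3.1 kcal/mol in electronic energy, 14.9 kcal/mol in free energy; the correction is +11.8 kcal/mol.

The entropy term alone comes to +11.6 kcal/mol: at the saddle point two molecules move as one unit, and free motion has turned into vibration.

54 reactions counted for the class: a median correction of +13.2 kcal/mol, four in five between +11.7 kcal/mol and +15.0 kcal/mol; here it lies inside that range.

A margin of 1.8 kcal/mol around the electronic barrier plus 13.2 kcal/mol took in at least four in five of these reactions: keep it for a further reaction.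

For this reaction the sum is 16.3 kcal/mol, the computed barrier 14.9 kcal/mol: a gap of 1.4 kcal/mol, inside the margin.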